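I start with the drawing. Here is the step: `CC(C)/[CH:8]=[S+:7]/[O-:4].C/[CH:6]=[CH:3]/C(F)(F)F>>CC(C)[C@@H:8]1[S:7][O:4][C@H:3](C(F)(F)F)[C@H:6]1C`. C8 carries an isopropyl group and one hydrogen, and it is double-bonded to S7. S7 bears the formal plus charge and is bonded to O4, which bears the formal minus charge. On the alkene, C6 carries a methyl group and C3 carries the trifluoromethyl group. Two bonds form: C8-C6 and O4-C3. The product has a ring of five atoms, made of C8, S7, O4, C3 and C6.

As drawn, from left to right, this step is a 1,3-dipolar cycloaddition of a sulfine (a thiocarbonyl oxide) to an alkene.

The saddle point I am asking about is the exo one. Endo and exo go by the alkene's methyl group here, and not by its trifluoromethyl group. How high is its barrier? Is that one number or several? What becomes of it when I change the kind of energy, and what when I change the level?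

I fix my convention now. The level is ωB97M-V/def2-TZVP//B3LYP-D3(BJ)/def2-SVP in the gas phase and the energies are given in electronic energy, unless something else is named; a barrier is counted from the separated molecules.

My anchor is a barrier in electronic energy above the separated molecules at ωB97M-V/def2-TZVP//B3LYP-D3(BJ)/def2-SVP in the gas phase that comes to 22.4 kcal/mol. Now I walk through the kinds of energy, one at a time, on this same saddle point. Vibrations enter next, through their zero-point term. I write down a barrier in electronic energy with zero-point energy above the separated molecules at ωB97M-V/def2-TZVP//B3LYP-D3(BJ)/def2-SVP in the gas phase that comes to 23.8 kcal/mol. The thermal terms are next, and I note a barrier in enthalpy above the separated molecules at ωB97M-V/def2-TZVP//B3LYP-D3(BJ)/def2-SVP in the gas phase that comes to 23.1 kcal/mol. Then I move on to free energy, where I find a barrier in free energy (harmonic, 1 atm) above the separated molecules at ωB97M-V/def2-TZVP//B3LYP-D3(BJ)/def2-SVP in the gas phase that comes to 37.6 kcal/mol.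

Now the soft vibrations. In the treatment after Grimme, each vibration's entropy lies between that of a harmonic oscillator and that of a free rotor, the softer the vibration the closer to the rotor, while zero-point energy and enthalpy stay harmonic. With it I write a barrier in free energy (low modes after Grimme, 1 atm) above the separated molecules at ωB97M-V/def2-TZVP//B3LYP-D3(BJ)/def2-SVP in the gas phase that comes to 38.4 kcal/mol.

The standard state is the last thing to change. I go back to the harmonic treatment and get a barrier in free energy (harmonic, 1 M) above the separated molecules at ωB97M-V/def2-TZVP//B3LYP-D3(BJ)/def2-SVP in the gas phase that comes to 35.8 kcal/mol. With the Grimme treatment I get a barrier in free energy (low modes after Grimme, 1 M) above the separated molecules at ωB97M-V/def2-TZVP//B3LYP-D3(BJ)/def2-SVP in the gas phase that comes to 36.5 kcal/mol.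

Now I leave the kind of energy behind and turn to the level. The geometries stay put. Keeping the structures of the saddle point and of the minima on both sides as B3LYP-D3(BJ)/def2-SVP gave them, the barrier in electronic energy above the separated molecules in the gas phase is 10.5 kcal/mol at B3LYP-D3(BJ)/def2-SVP, 19.6 kcal/mol at ωB97X-D/6-311+G(d,p), 25.8 kcal/mol at ωB97X-D/def2-TZVP and 22.4 kcal/mol at ωB97M-V/def2-TZVP.

I take the shifts one by one. In electronic energy in the gas phase, the change from B3LYP-D3(BJ)/def2-SVP to ωB97X-D/6-311+G(d,p)//B3LYP-D3(BJ)/def2-SVP raises the barrier, counted from the separated molecules, by 9.0 kcal/mol. Then I take the second one: in electronic energy in the gas phase, the change from B3LYP-D3(BJ)/def2-SVP to ωB97X-D/def2-TZVP//B3LYP-D3(BJ)/def2-SVP raises the barrier, counted from the separated molecules, by 15.3 kcal/mol.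

Where does the step lead? I look at the two ends of the path.

The path has a -27.4 kcal/mol reaction energy in electronic energy between the minima at the two ends of the path at ωB97M-V/def2-TZVP//B3LYP-D3(BJ)/def2-SVP in the gas phase. It also has a -32.5 kcal/mol reaction energy in electronic energy between the minima at the two ends of the path at B3LYP-D3(BJ)/def2-SVP in the gas phase.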